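`CCC(=O)[C:6]1=[CH:4][CH:1]=[C:10](C)[CH2:7][S:8](=O)(=O)[CH2:3]1`

Look at the groups around the sulfur atom S8 as you read this drawing: `CCC(=O)[C:6]1=[CH:4][CH:1]=[C:10](C)[CH2:7][S:8](=O)(=O)[CH2:3]1>>CCC(=O)[C:6](/[CH:4]=[CH:1]\[C:10](C)=[CH2:7])=[CH2:3].O=[S:8]=O`. The step drawn here, read from left to right, is a cheletropic loss of sulfur dioxide from a 2,7-dihydrothiepine 1,1-dioxide to a hexa-1,3,5-triene whose middle double bond is cis along the chain.

What sits on S8? Two oxygens and the two ring methylene carbons, C3 and C7. The ring of the reactant has seven members. And what stands next to those methylene carbons? C3 is bonded to C6, which bears the propanoyl group, a ketone, and is double-bonded to C4. C7 is bonded to C10, which bears a methyl group and is double-bonded to C1. C1 and C4 each carry one hydrogen and are joined by a single bond.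

Which bonds break? Two: C7-S8 and C3-S8, and S8 departs with its two oxygens as sulfur dioxide. What is new in the open chain? C3 and C7 are now methylene termini. C6-C3 rises to a double bond, C7-C10 rises to a double bond and C1-C4 rises to a double bond, while C10-C1 drops to a single bond and C4-C6 drops to a single bond.

The geometries come from B3LYP-D3(BJ)/def2-SVP; the barriers, electronic energies in the gas phase, count from the reactant at its lowest located minimum. 23.3 kcal/mol at B3LYP-D3(BJ)/def2-SVP, 38.6 kcal/mol at ωB97M-V/def2-TZVP: this step's barrier moves by +15.3 kcal/mol between the two. In its class the 137 steps computed alike have a median move of +16.9 kcal/mol; eight of ten moves range from +16.2 kcal/mol to +17.3 kcal/mol: this step lies under the lower end of that span. For a next step computed alike, put the ωB97M-V/def2-TZVP barrier at the B3LYP-D3(BJ)/def2-SVP barrier plus the class's median, allowance 0.7 kcal/mol: among the steps counted the allowance covered eight of ten or more. Before anything is added, this step's two barriers stand 15.3 kcal/mol apart; the median puts the sum at 40.2 kcal/mol, a distance of 1.6 kcal/mol: outside the allowance. The 137 steps counted include this step.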